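`C[SiH:5](C)[CH2:6]/[CH:7]=[CH:3]/c1ccccc1Cl`

Look first at what stays the same in both reactions. Silicon atom Si5 carries two methyl groups and one hydrogen, and it sits on the methylene carbon C6. C6 is bonded to C7, and C7 is joined by a double bond to C3. In the step, the silicon moves to the other end of this three-carbon chain. Si5-C3 forms and Si5-C6 breaks. C6-C7 rises to a double bond, and C7-C3 drops to a single bond. Here is the whole change for one of the two: `C[SiH:5](C)[CH2:6]/[CH:7]=[CH:3]/c1ccccc1Cl>>C[SiH:5](C)[C@@H:3](c1ccccc1Cl)[CH:7]=[CH2:6]`.

So what differs? Exactly one group, the one on C3. In `C[SiH](C)C/C=C/c1ccccc1Cl` that group is 2-chlorophenyl, and in `C[SiH](C)C/C=C/C(C)(C)C` it is tert-butyl. Notice where it stands: directly on a reacting atom, the very carbon that receives the silicon. Nothing else in the two molecules is different.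

Does the exchange at C3 touch the barrier, and by how much? Does it touch only the bond being made at C3, or also the bond being broken at C6? And does it change where the step ends? Take these one at a time.

Begin with the barrier. The level is ωB97M-V/def2-TZVP//B3LYP-D3(BJ)/def2-SVP in the gas phase and the energies are given in electronic energy, unless something else is named; a barrier is counted from the reactant at its lowest located minimum. In the calculation, going from the tert-butyl member to the 2-chlorophenyl member lowers the barrier in electronic energy above the reactant at its lowest located minimum at ωB97M-V/def2-TZVP//B3LYP-D3(BJ)/def2-SVP in the gas phase by 3.0 kcal/mol, from 49.9 kcal/mol to 46.9 kcal/mol.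

What, then, do you find at the two transition states? You will want bond orders as well as distances, and the bond orders are of Wiberg's kind, in the IAO basis, at B3LYP-D3(BJ)/def2-SVP.

Start where the group sits, at C3. How long is the new bond between silicon and that carbon? Si5-C3 at the transition state of the 2-chlorophenyl member, 2.40 Å, is longer than that bond at the transition state of the tert-butyl member, 2.36 Å. And how far has it come in bond order? Here the share of its change in bond order that Si5-C3 has made at the transition state of the 2-chlorophenyl member, 23%, is smaller than that at the transition state of the tert-butyl member, 29%.

Now move to the other end of the chain, to the bond that has to break. What is its distance? Si5-C6 at the transition state of the tert-butyl member, 2.33 Å, is shorter than that bond at the transition state of the 2-chlorophenyl member, 2.48 Å. Its progress? In bond order, the share of its change in bond order that Si5-C6 has made at the transition state of the 2-chlorophenyl member, 81%, is larger than that at the transition state of the tert-butyl member, 74%.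

Now hold each transition state by itself. Which of the two silicon-carbon bonds is further along? At the transition state of the tert-butyl member, Si5-C6 is further along than Si5-C3, and Si5-C6 is further along than Si5-C3 at the transition state of the 2-chlorophenyl member. Compare the two distances inside each structure as well: Si5-C3 at the transition state of the tert-butyl member, 2.36 Å, and Si5-C6, 2.33 Å, are about the same, whereas Si5-C3 at the transition state of the 2-chlorophenyl member, 2.40 Å, is shorter than Si5-C6, 2.48 Å. Along the path as a whole, the transition state is central in both members.

Where does the step end? For the finished step, the reaction energy in electronic energy between the separate, relaxed molecules of the two sides at ωB97M-V/def2-TZVP//B3LYP-D3(BJ)/def2-SVP in the gas phase for the tert-butyl member, 4.0 kcal/mol, and that for the 2-chlorophenyl member, 3.1 kcal/mol, are about the same.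

Does the barrier go along with the Si5-C6 distance at the transition state? In this pair the lower barrier in electronic energy above the reactant at its lowest located minimum at ωB97M-V/def2-TZVP//B3LYP-D3(BJ)/def2-SVP in the gas phase goes with the longer Si5-C6 distance at the transition state.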